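What barrier does this step have, and what do I allow for on a next step like it? Let us start with the groups on the drawing: `CCC(=O)[C:8](/[CH:9]=[CH:5]\[CH:1]=[CH:6]\C)=[C:7]=O>>CCC(=O)[C:8]1=[CH:9][CH:5]=[CH:1][C@@H:6](C)[C:7]1=O`. As drawn, from left to right, this step is a six-electron ring closure of a dienylketene to a cyclohexa-2,4-dienone. In the reactant, C7 is the ketene carbon: it bears the oxygen and a double bond to C8. C8 carries the propanoyl group, an ethyl ketone, and its remaining neighbour is C9. The chain runs from C9 through C5 and C1 to C6, with double bonds at C9-C5 and C1-C6 and a single bond at C5-C1. C9, C5 and C1 each bear one hydrogen. C6, the chain end, bears one hydrogen and a methyl group. The new bond is C7-C6, and it closes a six-membered ring. C7-C8 drops to a single bond, which leaves C7 as a ring ketone carbon. C9-C5 and C1-C6 drop to single bonds. C8-C9 and C5-C1 rise to double bonds. C6 is now a stereocentre, bearing its hydrogen, its methyl group, C1 and C7. Geometries from B3LYP-D3(BJ)/def2-SVP; on them electronic energies in the gas phase, barriers from the reactant at its lowest located minimum. This step's barrier is 11.1 kcal/mol at B3LYP/def2-SVP and 8.4 kcal/mol at B3LYP-D3(BJ)/def2-SVP: it moves by -2.7 kcal/mol. Of its class 115 steps are computed alike: for them that move has a median of -2.0 kcal/mol, and eight of ten lie between -3.6 kcal/mol and -1.0 kcal/mol: this step lies inside that span. For a next step of this class computed alike: add the class's median to the barrier at B3LYP/def2-SVP and allow for 1.6 kcal/mol: in eight of ten or more of these steps the sum lay that near the barrier at B3LYP-D3(BJ)/def2-SVP. If nothing is added, this step's barrier at B3LYP/def2-SVP is 2.7 kcal/mol off the one at B3LYP-D3(BJ)/def2-SVP; the class's median added gives a sum of 9.1 kcal/mol, 0.7 kcal/mol away: within the allowance. The 115 steps counted do not include this step.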